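`c1ccc([N+:1](=[CH2:4])[O-:6])cc1.C1[CH:3]=[CH:2]1>>c1ccc([N:1]2[CH2:4][C@H:3]3C[C@H:2]3[O:6]2)cc1`

`CC[N+:1](=[CH2:4])[O-:6].C1[CH:3]=[CH:2]1>>CC[N:1]1[CH2:4][C@@H:3]2C[C@@H:2]2[O:6]1`

The two reactions drawn here belong to one class: read from left to right, each is a 1,3-dipolar cycloaddition of a nitrone to an alkene.

Both members react with the same alkene, cyclopropene, a three-membered carbon ring in which C3 and C2 carry the double bond and a methylene group is bonded to both of them. Both also carry the same three-atom nitrone unit: C4, a methylene end, is double-bonded to N1; N1 bears the formal positive charge; O6, singly bonded to N1, bears the formal negative charge. In each reaction two bonds form, C4-C3 and O6-C2, and no bond is drawn as breaking. C3-C2 drops to a single bond, C4-N1 drops to a single bond, and the two formal charges are absent from the product. The one group that is changed stands on N1: a phenyl ring in the phenyl member, an ethyl group in the ethyl member. N1 itself forms neither new bond; it is the middle atom of the unit, next to C4 and O6, the two atoms that do. Each product is an isoxazolidine, a five-membered ring of N1, C4, C3, C2 and O6, fused through the C3-C2 bond to the three-membered carbon ring. The group on N1 stays in place there, with N1 now neutral.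

The two barriers have the same kind of zero: the separated molecules; no lower barrier is named where the two lie within 1.0 kcal/mol; the numbers compared are electronic energies in the gas phase; the energies at both levels rest on the geometries optimised at B3LYP-D3(BJ)/def2-SVP. For the phenyl member the barrier at M06-2X/def2-TZVP is 3.1 kcal/mol, for the ethyl member it is 6.4 kcal/mol: the phenyl member has the lower barrier, by 3.3 kcal/mol. At ωB97M-V/def2-TZVP the calculation gives 2.5 kcal/mol for the phenyl member and 5.9 kcal/mol for the ethyl member; the gap is 3.4 kcal/mol, and the lower barrier is the phenyl member's. Going from M06-2X/def2-TZVP to ωB97M-V/def2-TZVP, the barrier of the phenyl member moves by -0.6 kcal/mol, that of the ethyl member by -0.5 kcal/mol: the gap (the ethyl member's barrier less the phenyl member's) goes from +3.3 kcal/mol to +3.4 kcal/mol and so moves by 0.1 kcal/mol. Across 268 counted pairs of 330 reactions in this class, the sizes of the moves have these medians: 0.7 kcal/mol for a barrier, 0.2 kcal/mol for a gap; for eight of ten gaps the move is 0.5 kcal/mol or less; the order that is called at M06-2X/def2-TZVP, in 170 pairs, stands at ωB97M-V/def2-TZVP in 159, is turned round in none and is too close to call in 11; this pair is one of those counted. Turning to a further pair of the class, take the gap at M06-2X/def2-TZVP as the estimate of the gap at ωB97M-V/def2-TZVP, usually to within 0.5 kcal/mol; against a gap's 0.2 kcal/mol, a barrier's own median move is 0.7 kcal/mol: twice as much or more; none of these numbers says how accurate either level is. This pair's gap moves by 0.1 kcal/mol, within the allowance of 0.5 kcal/mol; and the order stands: the lower barrier is the phenyl member's at M06-2X/def2-TZVP and at ωB97M-V/def2-TZVP.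

How often such an estimate holds was counted on some computed cases of the class; for further cases it may hold less often.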